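Student: If I take one saddle point and work out its energy at other levels of theory, how high is the barrier at each of them for this selenium compound?

Tutor: Let us read the structures as drawn: `C[Se@:2](=[O:8])[C:7](C)(CC#N)[CH3:9]>>C[Se:2][OH:8].C[C:7](CC#N)=[CH2:9]`. Se2 carries a methyl group, the oxygen O8 and the carbon C7. C7 in turn carries a plain methyl group, a cyanomethyl arm and the methyl carbon C9, whose hydrogen H9 is the one that moves. On the right stand two molecules: one holds the selenium, its methyl group, O8 and H9; the other is an alkene with C9 at its end and the cyanomethyl arm still on C7.

Now the bonds. H9-O8 forms, H9-C9 breaks and C7-Se2 breaks. C9-C7 rises to a double bond, and Se2-O8 drops to a single bond. The step drawn here, read from left to right, is a selenoxide syn elimination.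

At the saddle point the reacting atoms form a ring of five atoms. That saddle point and the minima on both sides were optimised at B3LYP-D3(BJ)/def2-SVP in the gas phase; every other level here is a single point on those same structures.

So three questions are open. How high is the barrier at the level of the geometry? What does each other level give for it? And what reaction energy stands beside each barrier?

The setting, unless another is named: electronic energy, B3LYP-D3(BJ)/def2-SVP, the gas phase, with a barrier measured from the reactant at its lowest located minimum. The calculation finds a barrier that comes to 17.2 kcal/mol above the reactant at its lowest located minimum, in electronic energy at B3LYP-D3(BJ)/def2-SVP in the gas phase. Beside it stands a 4.1 kcal/mol reaction energy between the separate, relaxed molecules of the two sides, in electronic energy at B3LYP-D3(BJ)/def2-SVP in the gas phase.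

Now keep the basis set and take away the dispersion term. On the same structures this yields a barrier that comes to 16.9 kcal/mol above the reactant at its lowest located minimum, in electronic energy at B3LYP/def2-SVP//B3LYP-D3(BJ)/def2-SVP in the gas phase. The step there carries a -5.4 kcal/mol reaction energy between the separate, relaxed molecules of the two sides, in electronic energy at B3LYP/def2-SVP//B3LYP-D3(BJ)/def2-SVP in the gas phase. At B3LYP-D3(BJ)/def2-SVP, in electronic energy, the D3(BJ) dispersion term moves the barrier, counted from the reactant at its lowest located minimum, by 0.3 kcal/mol: the two values count as about the same.

At the next level, both the functional and the basis set change. Its single points give a barrier that comes to 24.9 kcal/mol above the reactant at its lowest located minimum, in electronic energy at ωB97M-V/def2-TZVP//B3LYP-D3(BJ)/def2-SVP in the gas phase. The step there carries a 2.8 kcal/mol reaction energy between the separate, relaxed molecules of the two sides, in electronic energy at ωB97M-V/def2-TZVP//B3LYP-D3(BJ)/def2-SVP in the gas phase. With B3LYP-D3(BJ)/def2-SVP as the reference, ωB97M-V/def2-TZVP//B3LYP-D3(BJ)/def2-SVP gives a barrier, counted from the reactant at its lowest located minimum, that is 7.7 kcal/mol higher, in electronic energy in the gas phase.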